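Start with the bonds, and keep the labelled reaction `C[O:8][C:2]1(O)NO[C:9](=O)[O:1]1>>C[O:8][C:9](=O)ON[C:2](O)=[O:1]` in front of you. C9-O8 forms. C9-O1 breaks, and C2-O8 breaks as well. C2-O1, drawn single in the reactant, rises to a double bond in the product.

What does that mean for the molecule? In `C[O:8][C:2]1(O)NO[C:9](=O)[O:1]1` the methoxy oxygen O8 is attached to C2, and C2 is a member of a five-membered ring that also holds O1 and the carbonyl carbon C9. In `C[O:8][C:9](=O)ON[C:2](O)=[O:1]` the methoxy group stands on C9, the ring is open, and C2 carries O1 as a carbonyl oxygen. So the methoxy group changes its carbon while O1 lets go of C9 and stays with C2.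

Which atoms take part at the saddle point? C2, O8, C9 and O1, and there the reacting atoms form a ring of four atoms. The saddle point and the minima on both sides of it were optimised at B3LYP-D3(BJ)/def2-SVP; the other levels are single points on those structures.

You now need a convention for the energies: unless something else is named, an energy here is an electronic energy at B3LYP-D3(BJ)/def2-SVP in the gas phase, and a barrier is counted from the minimum at the reactant end of the path.

Two questions are open. How far does the barrier of this step differ from one level to another? And what does the dispersion term do to it?

Take the dispersion term to begin with: at B3LYP-D3(BJ)/def2-SVP, in electronic energy, the D3(BJ) dispersion term moves the barrier, counted from the minimum at the reactant end of the path, by 0.8 kcal/mol, which counts as about the same.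

Two levels remain to be asked about. For this saddle point, going from B3LYP-D3(BJ)/def2-SVP to M06-2X/def2-TZVP//B3LYP-D3(BJ)/def2-SVP, in electronic energy in the gas phase, raises the barrier, counted from the minimum at the reactant end of the path, by 4.0 kcal/mol. For the other of the two, going from B3LYP-D3(BJ)/def2-SVP to ωB97M-V/def2-TZVP//B3LYP-D3(BJ)/def2-SVP, in electronic energy in the gas phase, moves the barrier, counted from the minimum at the reactant end of the path, by 0.9 kcal/mol, which counts as about the same.

How high is the barrier itself in each case? Here you get all four values side by side: with the saddle point and the minima on both sides kept as optimised at B3LYP-D3(BJ)/def2-SVP, the barrier in electronic energy above the minimum at the reactant end of the path in the gas phase comes to 55.1 kcal/mol at B3LYP-D3(BJ)/def2-SVP, 55.9 kcal/mol at B3LYP/def2-SVP, 59.1 kcal/mol at M06-2X/def2-TZVP and 56.0 kcal/mol at ωB97M-V/def2-TZVP.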